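The ring in which the bonds change is assembled from the two molecules of this reaction: `CC(=O)/[CH:2]=[N+:3](/C)[O-:9].N#C/[CH:8]=[CH:4]/C#N>>CC(=O)[C@@H:2]1[N:3](C)[O:9][C@@H:4](C#N)[C@@H:8]1C#N`. At the saddle point the reacting atoms C2, N3, O9, C4 and C8 form a ring of five atoms. The step drawn here, read from left to right, is a 1,3-dipolar cycloaddition of a nitrone to an alkene.

Which bonds are at stake? On the left, C2 carries an acetyl group and a hydrogen and is doubly bonded to N3. N3 bears a methyl group and the formal positive charge, and O9, attached to N3, bears the formal negative charge. In the other molecule C8 and C4 are doubly bonded, and each carries a cyano group and a hydrogen. The new bond C2-C8 forms and the new bond O9-C4 forms. C2-N3 drops to a single bond, and C8-C4 drops to a single bond.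

Where does the saddle point come from? It and the minima on both sides were optimised at B3LYP-D3(BJ)/def2-SVP in the gas phase, and the carbonyl group on C2 is s-trans at the saddle point. Every other level here is a single point on those geometries. How far does the barrier differ from level to level, and in which direction? Unless something else is named, an energy here is an electronic energy at B3LYP-D3(BJ)/def2-SVP in the gas phase and a barrier is counted from the separated molecules.

The first level to try changes the basis set alone: B3LYP-D3(BJ)/6-31G(d). From B3LYP-D3(BJ)/def2-SVP to B3LYP-D3(BJ)/6-31G(d)//B3LYP-D3(BJ)/def2-SVP the barrier, counted from the separated molecules, moves by 0.4 kcal/mol: the two values count as about the same; both barriers are in electronic energy in the gas phase.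

What happens when that basis set stays and the dispersion term is left out, as in B3LYP/6-31G(d)? From B3LYP-D3(BJ)/def2-SVP to B3LYP/6-31G(d)//B3LYP-D3(BJ)/def2-SVP the barrier, counted from the separated molecules, rises by 9.8 kcal/mol; both barriers are in electronic energy in the gas phase.

How high are the barriers themselves? The geometry's own level comes first, with a 7.4 kcal/mol barrier in electronic energy above the separated molecules at B3LYP-D3(BJ)/def2-SVP in the gas phase. With the basis set changed, the calculation arrives at a 7.0 kcal/mol barrier in electronic energy above the separated molecules at B3LYP-D3(BJ)/6-31G(d)//B3LYP-D3(BJ)/def2-SVP in the gas phase. With the dispersion term also left out, the computed value is a 17.2 kcal/mol barrier in electronic energy above the separated molecules at B3LYP/6-31G(d)//B3LYP-D3(BJ)/def2-SVP in the gas phase. The remaining level, a different functional on the basis set of the geometry's own level, comes to an 8.4 kcal/mol barrier in electronic energy above the separated molecules at ωB97X-D/def2-SVP//B3LYP-D3(BJ)/def2-SVP in the gas phase.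

What of the two ends of the step, taken as separate molecules? The geometry's own level gives a -18.6 kcal/mol reaction energy in electronic energy between the separate, relaxed molecules of the two sides at B3LYP-D3(BJ)/def2-SVP in the gas phase. In the same order of levels, next stands a -19.6 kcal/mol reaction energy in electronic energy between the separate, relaxed molecules of the two sides at B3LYP-D3(BJ)/6-31G(d)//B3LYP-D3(BJ)/def2-SVP in the gas phase. Then comes a -11.1 kcal/mol reaction energy in electronic energy between the separate, relaxed molecules of the two sides at B3LYP/6-31G(d)//B3LYP-D3(BJ)/def2-SVP in the gas phase. The series closes with a -27.2 kcal/mol reaction energy in electronic energy between the separate, relaxed molecules of the two sides at ωB97X-D/def2-SVP//B3LYP-D3(BJ)/def2-SVP in the gas phase.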